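In `C[C:3]#[N+:6][C-:9](c1ccc(C(F)(F)F)cc1)[CH:5]=[CH2:2]>>C[C:3]1=[N:6][C:9](c2ccc(C(F)(F)F)cc2)=[CH:5][CH2:2]1`, a methyl group sits on C3, while C9 bears a phenyl ring, with a trifluoromethyl group para to C9, and a vinyl group made up of C5 and C2. The step drawn here, read from left to right, is a 1,5-electrocyclisation of a C-vinyl nitrile ylide.

The reactant `[CH2:2]=[CH:5][C-:9]([N+:6]#[C:3]C)c1ccc(C(F)(F)F)cc1` is an open chain, and its reacting atoms run C3, N6, C9, C5, C2 along that chain. C3 is triply bonded to N6, and N6 carries the formal positive charge. C9, the next atom along, carries the formal negative charge. C5 bears one hydrogen and is doubly bonded to C2, the terminal methylene carbon, which bears two. The two ends of this chain are C3 and C2, and these are the atoms that must join.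

One bond forms in the step as drawn: C3-C2. None is marked as breaking, and the hydrogens all stay on the carbons that bear them in the reactant. C5-C2 drops to a single bond. C9-C5 rises to a double bond. C3-N6, triple in the reactant, is drawn double in the product. The substituted phenyl ring and the methyl group take no part in these changes of bonding as drawn.

The product `C[C:3]1=[N:6][C:9](c2ccc(C(F)(F)F)cc2)=[CH:5][CH2:2]1` is a five-membered ring with one nitrogen, closed by the new C3-C2 bond, and it carries no formal charges. Its two ring double bonds are C3-N6 and C9-C5. C3 now bears the methyl group, N6 and C2; C2 is a ring methylene between C3 and C5; C9 bears the substituted phenyl ring, N6 and C5.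

Counted from the reactant at its lowest located minimum: electronic energies, gas phase, geometries from B3LYP-D3(BJ)/def2-SVP throughout. From B3LYP-D3(BJ)/def2-SVP to ωB97M-V/def2-TZVP this step's barrier goes from 11.5 kcal/mol to 8.9 kcal/mol: by -2.6 kcal/mol. Eight of ten of the 66 steps of its class computed alike show a move between -3.4 kcal/mol and -2.2 kcal/mol, with a median of -2.7 kcal/mol: this step lies inside that span. In eight of ten or more of these steps the class's median, added to the barrier at B3LYP-D3(BJ)/def2-SVP, gave the barrier at ωB97M-V/def2-TZVP to within 0.7 kcal/mol: on a next step of the class computed alike allow for that much. On this step itself 11.5 kcal/mol with the median added gives 8.8 kcal/mol, 0.1 kcal/mol from the 8.9 kcal/mol at ωB97M-V/def2-TZVP: within that allowance; without the median added the miss is 2.6 kcal/mol; this step is one of the 66 steps counted.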